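`CC(C)/[CH:6]=[S+:5]/[O-:3].CCO[C:7](C)=[CH2:8]>>CCO[C@:7]1(C)[C@H:6](C(C)C)[S:5][O:3][CH2:8]1`

`CC(C)/[CH:6]=[S+:5]/[O-:3].CC[C:7](C)=[CH2:8]>>CC[C@:7]1(C)[C@H:6](C(C)C)[S:5][O:3][CH2:8]1`

The pair shown is made of two reactions of a single class: from left to right as drawn, a 1,3-dipolar cycloaddition of a sulfine (a thiocarbonyl oxide) to an alkene each time.

One swap separates the two drawings: the ethoxy member has an ethoxy group on C7 where the ethyl member has an ethyl group. On the left-hand side of each reaction stand two molecules. One is the sulfine, shared by both members: C6 carries an isopropyl group and a hydrogen and is double-bonded to S5, which bears a positive charge, and S5 is joined to O3, which bears a negative charge. The other is the alkene, with a terminal methylene carbon C8 double-bonded to C7, and C7 also carries a methyl group and the group that varies. On the right-hand side of each reaction stands one uncharged molecule, a saturated ring of five atoms running C6, S5, O3, C8, C7 and back to C6. The right-hand side has two new bonds: C6-C7 forms and O3-C8 forms. C6-S5 drops to a single bond, and C7-C8 drops to a single bond. The varied group sits directly on C7, an atom whose bonds change: on an alkene carbon on the left, and on a ring carbon bonded to C6 and C8 on the right. In the ethoxy member, its oxygen is the atom attached to C7; in the ethyl member, its methylene carbon is.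

Which member has the lower, that is the more negative, reaction energy is said only for differences above 1.0 kcal/mol; the structures of reactants and products were optimised once, at B3LYP-D3(BJ)/def2-SVP, and both levels use them; one definition serves both members: right-hand side less left-hand side, taken between the separate, relaxed molecules of the two sides; the four reaction energies are electronic energies, computed for the gas phase.

At M06-2X/def2-TZVP the reaction energy of the ethoxy member is -28.0 kcal/mol and that of the ethyl member -32.1 kcal/mol, so that the ethyl member lies 4.1 kcal/mol lower.

For the reaction energy at ωB97M-V/def2-TZVP the calculation returns -27.1 kcal/mol for the ethoxy member and -31.3 kcal/mol for the ethyl member: a difference of 4.2 kcal/mol, and the ethyl member lies lower.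

Run the ethyl member's reaction forwards and the ethoxy member's backwards, on paper: the energy of that exchange is the ethyl member's reaction energy less the ethoxy member's.

From M06-2X/def2-TZVP to ωB97M-V/def2-TZVP, +0.9 kcal/mol is the shift of the ethoxy member's reaction energy and +0.8 kcal/mol that of the ethyl member's; with its sign, the difference is -4.1 kcal/mol before and -4.2 kcal/mol after the change, 0.1 kcal/mol apart.

In this class, where 480 pairs of 376 reactions are counted, signs aside, the median is 0.6 kcal/mol for a reaction energy's shift and 0.3 kcal/mol for a difference's change, and 0.7 kcal/mol bounds the change in eight pairs out of ten; a lower member is named at M06-2X/def2-TZVP in 354 pairs; at ωB97M-V/def2-TZVP that member stays lower in 334, gives way in none, and the call is too close in 20; this pair is part of that count.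

For a pair of the class that was not counted, carry the difference at M06-2X/def2-TZVP over unchanged; eight times out of ten the difference at ωB97M-V/def2-TZVP lies within 0.7 kcal/mol of that; in 334 of the 354 ranked pairs the lower member stays the same; one reaction energy alone shifts by 0.6 kcal/mol in the median, at least double the 0.3 kcal/mol of a difference; what is measured is the change of level, not the error of either level.

Carried over unchanged, this pair's difference would be off by 0.1 kcal/mol, within the 0.7 kcal/mol allowed; at M06-2X/def2-TZVP as at ωB97M-V/def2-TZVP, the lower reaction energy belongs to the ethyl member.

How often such an estimate holds was counted on some computed cases of the class; for further cases it may hold less often.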